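What the forecaster could see was the pair of drawn reactants, `C=C(C)[N+:6](C)(C)[CH2-:5]` and `C[CH2:1]C`, the two products, `C=C(C)[N:6](C)C` and `C[CH:1](C)[CH3:5]`, and the list of bonds that change. What it could not see was any number from the calculation. As drawn, C5 carries a formal negative charge and is bonded to N6, which carries a formal positive charge. C1 is the middle carbon of the hydrocarbon and bears H1. Between the reactants and the products, C5-H1 forms and C1-C5 forms, while C5-N6 breaks and C1-H1 breaks.

The forecaster pictured C5 as a masked carbene that would have to take up H1 while bonding to C1. It reasoned that both new bonds could mature only as the bond to nitrogen loosens. The forecaster argued that the hydrocarbon offers nothing to stabilise a build-up of charge, so the barrier should be large. It thought that the cost of weakening the bond to nitrogen would be only partly repaid at the transition state by the nascent bonds. The forecaster judged that the alkenyl group on nitrogen would make the amine a slightly better leaving group, and that the methyl groups on C1 would make the hydrogen somewhat easier to give up. Both effects were expected to take only a little off a demanding insertion. On the look of the transition state, the forecaster reasoned that a strongly downhill reaction should argue against a late one. It thought that the high barrier and the stretching needed at nitrogen would argue against an early one, so it expected a central transition state. The new carbon-carbon contact was expected to be still long, and the bond to nitrogen was expected to be stretched well past its normal length.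

The saddle point and the energies are the RGD1 data set's: electronic energies at B3LYP-D3/TZVP in the gas phase, each side as the set optimised it, each molecule on its own. The set assigned the saddle point to this reaction with a trained classifier and reports no path followed from it at a DFT level. Bond orders (Wiberg, IAO basis) and IAO charges are ours, at B3LYP-D3(BJ)/def2-SVP on the set's geometries.

The geometry comes before the energies. The optimised saddle point has C1-C5 at 2.39 Å at the transition state; the forecast of 2.25 Å for C1-C5 came out 0.14 Å too short, which counts as a hit. Next to it stands C5-N6 at 2.46 Å. For this breaking bond, the forecast of 2.05 Å for C5-N6 came out 0.41 Å too short. The hydrogen sits between the two carbons, with C5-H1 at 1.35 Å and C1-H1 at 1.22 Å.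

The bond orders say what these distances amount to. On the bond to nitrogen: C5-N6 has made 82% of its change in bond order, and at the transition state, C5-N6 is further along than C1-C5. For the other three bonds, C5-H1 has made 43% of its change in bond order at the transition state, C1-C5 has made 37% of its change in bond order, and C1-H1 has made 44% of its change in bond order. Across the set, the four forming and breaking bonds have made 51% of their change in bond order on average. The blind forecast that the transition state would be central holds: this is a central transition state.

The energies remain. The calculation finds a reaction energy of -74.5 kcal/mol. The way back has a reverse barrier of 92.3 kcal/mol above the separate products. In the forward direction the saddle point stands at a barrier above the separate reactants that comes to 17.8 kcal/mol. Against that figure, the blind forecast of 40.0 kcal/mol for the barrier came out 22.2 kcal/mol too high. A second calculation, at the more reliable ωB97M-V/def2-TZVP//B3LYP-D3(BJ)/def2-SVP and with each molecule at its lowest located minimum, gives this step a forward barrier of 24.8 kcal/mol.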